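In `N#Cc1cccc([C:2]#[N+:6][O-:1])c1.CS[C:9]#[C:3]C>>CS[c:9]1[c:2](-c2cccc(C#N)c2)[n:6][o:1][c:3]1C`, C2 of the first partner carries a phenyl ring with a cyano group at its meta position, and C2 is bonded to N6, which is bonded to O1. On the second partner, C9 of the triple bond bears the methylthio group and C3 bears a methyl group. The step drawn here, read from left to right, is a 1,3-dipolar cycloaddition of a nitrile oxide to an alkyne. Two bonds form, C2-C9 and O1-C3. The product is a five-membered ring of C9, C2, N6, O1 and C3, with the aryl group and the methylthio group on neighbouring carbons.

From the structures one would expect the barrier to depend on how well the frontier orbitals of the two partners match. The forecaster reasoned that the cyano group would make C2 somewhat more electrophilic. It reasoned that the methylthio group should push density mainly onto C3, so the pairing drawn here would be the less natural one. The aryl group on C2 would also stand next to the methylthio group at the forming bond. Both points were expected to push the barrier up from that of the most favourable arrangement. The forecaster expected a strongly exothermic step since two triple bonds would give way to an aromatic ring with two new sigma bonds. It thought the substituents would change this only slightly.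

The level is ωB97M-V/def2-TZVP//B3LYP-D3(BJ)/def2-SVP in the gas phase, the energies are given in electronic energy and a barrier is counted from the separated molecules, unless something else is named. For this saddle point, the calculation finds a barrier that comes to 13.6 kcal/mol in electronic energy above the separated molecules at ωB97M-V/def2-TZVP//B3LYP-D3(BJ)/def2-SVP in the gas phase. The blind forecast of 15.0 kcal/mol for the barrier in electronic energy above the separated molecules at ωB97M-V/def2-TZVP//B3LYP-D3(BJ)/def2-SVP in the gas phase was 1.4 kcal/mol too high, which counts as a hit.

The same saddle point can also be quoted at other levels of theory. Keeping the structures of the saddle point and of the minima on both sides as B3LYP-D3(BJ)/def2-SVP gave them, the barrier in electronic energy above the separated molecules in the gas phase is 9.7 kcal/mol at B3LYP-D3(BJ)/def2-SVP, 8.1 kcal/mol at B3LYP-D3(BJ)/6-31G(d), 10.3 kcal/mol at PBE0-D3(BJ)/def2-SVP, 17.1 kcal/mol at ωB97X-D/def2-TZVP and 13.6 kcal/mol at ωB97M-V/def2-TZVP. The level that supplied the geometries serves as the reference for three shifts. In electronic energy in the gas phase, the change from B3LYP-D3(BJ)/def2-SVP to B3LYP-D3(BJ)/6-31G(d)//B3LYP-D3(BJ)/def2-SVP lowers the barrier, counted from the separated molecules, by 1.6 kcal/mol. Next, in electronic energy in the gas phase, the change from B3LYP-D3(BJ)/def2-SVP to PBE0-D3(BJ)/def2-SVP//B3LYP-D3(BJ)/def2-SVP moves the barrier, counted from the separated molecules, by 0.6 kcal/mol: the two values count as about the same. Finally, in electronic energy in the gas phase, the change from B3LYP-D3(BJ)/def2-SVP to ωB97X-D/def2-TZVP//B3LYP-D3(BJ)/def2-SVP raises the barrier, counted from the separated molecules, by 7.4 kcal/mol.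

Two solvents remain, each treated by two continuum models. For the first solvent, going from the gas phase to a conductor-like polarizable continuum model of acetonitrile at B3LYP-D3(BJ)/def2-SVP, in electronic energy, raises the barrier, counted from the separated molecules, by 2.6 kcal/mol, and going from the gas phase to the SMD (solvation model based on density) continuum model of acetonitrile at B3LYP-D3(BJ)/def2-SVP, in electronic energy, raises the barrier, counted from the separated molecules, by 2.9 kcal/mol. For the second solvent, going from the gas phase to a conductor-like polarizable continuum model of toluene at B3LYP-D3(BJ)/def2-SVP, in electronic energy, raises the barrier, counted from the separated molecules, by 1.4 kcal/mol, and going from the gas phase to the SMD (solvation model based on density) continuum model of toluene at B3LYP-D3(BJ)/def2-SVP, in electronic energy, raises the barrier, counted from the separated molecules, by 2.3 kcal/mol.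

The remaining question is where the step leads. The path shows a -72.6 kcal/mol reaction energy in electronic energy between the minima at the two ends of the path at B3LYP-D3(BJ)/def2-SVP in the gas phase. The step has a -78.8 kcal/mol reaction energy in electronic energy between the minima at the two ends of the path at ωB97M-V/def2-TZVP//B3LYP-D3(BJ)/def2-SVP in the gas phase. The two sides have a -86.5 kcal/mol reaction energy in electronic energy between the separate, relaxed molecules of the two sides at ωB97M-V/def2-TZVP//B3LYP-D3(BJ)/def2-SVP in the gas phase. The blind forecast of -62.0 kcal/mol for the reaction energy in electronic energy between the separate, relaxed molecules of the two sides at ωB97M-V/def2-TZVP//B3LYP-D3(BJ)/def2-SVP in the gas phase was 24.5 kcal/mol too high.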